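Two new bonds have to be made in `[CH2:9]=[N+:7]=[N-:6].C[C:4](C)=[N:1]CC#N>>C[C:4]1(C)[CH2:9][N:7]=[N:6][N:1]1CC#N`: C9-C4 and N6-N1. Alongside them, C9-N7 and C4-N1 each drop to a single bond.

The step drawn here, read from left to right, is a 1,3-dipolar cycloaddition of a diazo compound to an imine.

Partner A is `[CH2:9]=[N+:7]=[N-:6]`, which bears N6, N7 and C9, and partner B is `C[C:4](C)=[N:1]CC#N`, which bears N1 and C4.

Now look at what sits on the reacting atoms. In partner A, C9 is a methylene end carrying two hydrogens, N6 is the terminal nitrogen, and N7 stands between them. In partner B, C4 bears two methyl groups, and N1 carries a methylene group with a cyano group on it. Count round the product: C4, C9, N7, N6 and N1 make a ring of five atoms.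

So what is open? Do the two new bonds grow evenly, or does one of them run ahead? Which partner hands over electrons? What does the whole thing cost you, and where does it end?

Take one convention along: charges are IAO charges and bond orders are Wiberg bond orders in the IAO basis, at B3LYP-D3(BJ)/def2-SVP.

Go to the transition state, where the reacting atoms form a ring of five atoms. The optimised structure has lengths of 2.03 Å for C9-C4 and 2.28 Å for N6-N1 at the transition state. Set those beside the finished bonds, C9-C4 at 1.55 Å at the product end of the path and N6-N1 at 1.37 Å.

How far has each bond come? C9-C4 has covered 49% of the way to its product bond order at the transition state, and N6-N1 has covered 25% of the way to its product bond order. As for the sequence, along the path C9-C4 changes before N6-N1. And where on the path are you? The saddle point is early, and the path runs in one stage.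

Which partner gives electrons? Follow the charge: partner A has given up 0.20 e of charge at the transition state, and partner B has taken up 0.20 e of charge at the transition state.

Now the climb itself. Unless something else is named, barriers are counted from the separated molecules and given in enthalpy, in the gas phase, at PBE0-D3(BJ)/def2-SVP//B3LYP-D3(BJ)/def2-SVP. How high is it, then? The calculation gives a barrier that comes to 14.7 kcal/mol in enthalpy above the separated molecules at PBE0-D3(BJ)/def2-SVP//B3LYP-D3(BJ)/def2-SVP in the gas phase.

What does it cost to bend each partner into shape, and what comes back when the two meet? The 21.8 kcal/mol of electronic energy to distort partner A, the 15.0 kcal/mol of electronic energy to distort partner B and the electronic interaction energy of -22.1 kcal/mol between them add up to the barrier of 14.7 kcal/mol in electronic energy above the separated molecules at B3LYP-D3(BJ)/def2-SVP in the gas phase.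

Where does the step end? The path closes with a reaction energy of -29.0 kcal/mol in enthalpy between the separate, relaxed molecules of the two sides at PBE0-D3(BJ)/def2-SVP//B3LYP-D3(BJ)/def2-SVP in the gas phase. For steps of this kind the more reliable ωB97M-V/def2-TZVP puts the reaction energy about 6 kcal/mol higher than PBE0-D3(BJ)/def2-SVP does, which would make it about -23 kcal/mol in enthalpy for this step. ωB97M-V/def2-TZVP also gives this step an electronic barrier of 18.1 kcal/mol.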